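`C[n:7]1[n:8][n:1][c:4](-c2ccc(-c3cccc(F)c3)o2)[n:9]1`

A methyl group sits on N7 and a substituted furan ring sits on C4 in the reaction as drawn, `C[n:7]1[n:8][n:1][c:4](-c2ccc(-c3cccc(F)c3)o2)[n:9]1>>C[N-:7][N+:9]#[C:4]c1ccc(-c2cccc(F)c2)o1.[N:8]#[N:1]`. The step drawn here, read from left to right, is a loss of dinitrogen from a 2-substituted tetrazole to a nitrile imine.

The reactant is a five-membered ring of four nitrogen atoms and one carbon atom, closed in the sequence N7, N8, N1, C4, N9, and it carries no formal charges. The methyl-bearing N7 therefore stands between N8 and N9, and N9 is the ring nitrogen that links N7 to C4. The furan ring is joined to C4 through a carbon next to the furan oxygen. The other carbon next to that oxygen carries a phenyl ring, and the fluorine atom on this phenyl ring stands meta to the furan. Two ring bonds break, C4-N1 and N7-N8. These two breaks divide the ring into a fragment of two atoms and a fragment of three. The fragment of two atoms is N8 and N1, which leave as dinitrogen, `[N:8]#[N:1]`, with N8-N1 drawn as a triple bond. The fragment of three atoms is the open chain of `C[N-:7][N+:9]#[C:4]c1ccc(-c2cccc(F)c2)o1`, which runs from the methyl group through N7 and N9 to C4. In this chain, C4-N9 is drawn as a triple bond. N9 bears a formal positive charge and N7 a formal negative charge, and the molecule is neutral overall.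

All barriers rest on electronic energies from B3LYP-D3(BJ)/def2-SVP; every structure stays as optimised in the gas phase; a solvent model changes the energy alone; a barrier is counted from the reactant at its lowest located minimum. This step's barrier is 43.7 kcal/mol in the gas phase and 45.6 kcal/mol in a conductor-like polarizable continuum model of toluene: a change of +1.9 kcal/mol. With 274 steps of this class counted, this change of medium moves the barrier by +1.7 kcal/mol in the median; +0.6 kcal/mol to +2.0 kcal/mol covers eight of ten steps; this step belongs to those counted and lies within that span. Turning to a further step of this class, the barrier in the gas phase plus 1.7 kcal/mol serves as the estimate of the one in the conductor-like model of toluene; the margin that goes with the estimate is 1.1 kcal/mol, the span's greatest distance from the median; such a margin leaves the continuum model's own error aside; more than half of the median shift is margin here (1.1 kcal/mol of 1.7 kcal/mol): the direction carries to a further step, the size much less so. For the step at hand, 43.7 kcal/mol plus 1.7 kcal/mol gives 45.4 kcal/mol; the barrier computed in the conductor-like model of toluene is 45.6 kcal/mol; the two lie 0.2 kcal/mol apart, inside the margin; without the 1.7 kcal/mol of the rule the gap is 1.9 kcal/mol.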